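Question: for the step `CC[c:13]1[cH:8][cH:7][cH:5][c:12]([O:4][CH2:3][CH:9]=[CH2:2])[cH:1]1>>CC[C:13]1=[CH:1][C:12](=[O:4])[C@@H:5]([CH2:2][CH:9]=[CH2:3])[CH:7]=[CH:8]1`, how high is the barrier, how long are the two changing bonds at the saddle point, and where on the path does that saddle point lie?

On seeing the structures, the forecaster thought of an allyl group that would move in one cyclic shift from the ether oxygen to the neighbouring ring carbon. The forecaster reasoned that the ring would give up its cyclic delocalisation on the way to the dienone, so the climb should be costly. It reasoned that the ethyl group on C13 could act as a weak donor toward the carbon framework as the carbon-oxygen bond stretches, so the barrier should come down slightly against the parent ether. The forecaster expected the bond breaking at oxygen to run ahead of the bond making at carbon. It reasoned that the new carbonyl group would pay back part of the cost, so both changing bonds should be stretched at the saddle point. The forecaster judged that the reorganisation of the bonds would stand balanced between the two ends of the path, and it guessed a central transition state on those grounds.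

Now the drawn structures. In the reactant `[CH2:2]=[CH:9][CH2:3][O:4][c:12]1[cH:5][cH:7][cH:8][c:13](CC)[cH:1]1` the oxygen O4 carries the allyl chain C3, C9, C2 and is bonded to the ring carbon C12, whose neighbour is C5. In the product `[CH2:3]=[CH:9][CH2:2][C@H:5]1[CH:7]=[CH:8][C:13](CC)=[CH:1][C:12]1=[O:4]` the chain hangs on C5 through C2. The bond C5-C2 forms and the bond O4-C3 breaks. The atoms O4, C12, C5, C2, C9 and C3 make up the six-membered ring of the transition state, which has the chair shape.

The geometry comes next. The bond to be made starts the answer: the optimised saddle point has C5-C2 measuring 2.20 Å at the transition state, against C5-C2 measuring 1.56 Å at the product end of the path. On this distance, the blind forecast of 2.25 Å for C5-C2 at the transition state was 0.05 Å too long, which counts as a hit. The bond at oxygen begins with O4-C3 measuring 1.42 Å at the reactant end of the path, and the saddle point shows O4-C3 measuring 2.11 Å at the transition state. The forecast of 1.95 Å for O4-C3 was 0.16 Å too short.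

How far have the two bonds come? A convention is needed here: by bond order is meant the Wiberg bond order in the IAO basis, by charge the IAO charge, at B3LYP-D3(BJ)/def2-SVP. In these terms C5-C2 stands at 39% of its change in bond order at the transition state, while O4-C3 stands at 69% of its change in bond order. Over the pair, the two forming and breaking bonds have made 54% of their change in bond order on average. As to the place of the saddle point on the path, the blind forecast that the transition state would be central holds: this is a central transition state.

The energy remains. For it, the level is ωB97M-V/def2-TZVP//B3LYP-D3(BJ)/def2-SVP in the gas phase and the energies are given in electronic energy, unless something else is named; a barrier is counted from the reactant at its lowest located minimum. The calculation finds a barrier of 39.4 kcal/mol in electronic energy above the reactant at its lowest located minimum at ωB97M-V/def2-TZVP//B3LYP-D3(BJ)/def2-SVP in the gas phase. For this height, the blind forecast of 31.0 kcal/mol for the barrier in electronic energy above the reactant at its lowest located minimum at ωB97M-V/def2-TZVP//B3LYP-D3(BJ)/def2-SVP in the gas phase was 8.4 kcal/mol too low.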